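Before anything else, look with me at the two molecules on the board. The aldehyde `COC([CH:8]=[O:4])OC` carries a dimethoxymethyl group on its carbonyl carbon, C8, and O4 is the oxygen double-bonded to that carbon. The diene `[CH2:9]=[CH:3]/[CH:6]=[CH:2]/C` has a methyl group on the terminal carbon C2, and the opposite terminal carbon, C9, is a bare methylene group. Between them stand the two inner carbons, C6 and C3. Here is the whole reaction for this member as drawn: `C/[CH:2]=[CH:6]/[CH:3]=[CH2:9].COC(OC)[CH:8]=[O:4]>>COC(OC)[C@@H:8]1[C@H:2](C)[CH:6]=[CH:3][CH2:9][O:4]1`.

Which bonds have to change? Two bonds form, C2-C8 and C9-O4, and the reacting atoms make a ring of six atoms at the transition state. Compare the two sides of the drawing and you can follow the rest. C2-C6 drops to a single bond, C6-C3 rises to a double bond, C3-C9 drops to a single bond, and C8-O4 drops to a single bond as well. The product `COC(OC)[C@H:8]1[O:4][CH2:9][CH:3]=[CH:6][C@H:2]1C` is a six-membered ring in which O4 is bonded to both C8 and C9.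

What differs from member to member? Only the group on C2. You have just met the methyl member. In the methylthio member `[CH2:9]=[CH:3]/[CH:6]=[CH:2]/SC` a sulfur is bonded to C2, in the fluoro member `[CH2:9]=[CH:3]/[CH:6]=[CH:2]/F` a fluorine, and in the acetyl member `[CH2:9]=[CH:3]/[CH:6]=[CH:2]/C(C)=O` a carbonyl carbon. You can sort them by the atom attached to C2: carbon in the methyl and acetyl members, a heteroatom in the methylthio and fluoro members. The acetyl group also brings a carbon-oxygen double bond of its own, one single bond away from the diene. Whichever group it is, it stands on the carbon that bonds to C8, and the dimethoxymethyl group stands on C8 itself. The varied group and the dimethoxymethyl group therefore end up on neighbouring ring atoms in every product.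

What would you forecast from these drawings alone? The forecaster reasoned that the barrier would depend chiefly on how electron-rich the diene was at C2. It reasoned that donating groups at C2 would lower the barrier and that withdrawing groups would raise it. The forecaster judged that the methylthio group would be the strongest donor, with its high-lying sulfur lone pair. It thought that the methyl group would be a weaker donor. The forecaster reasoned that fluorine would donate a lone pair but would withdraw strongly through its bonds. It judged that the net effect of fluorine would be weaker than that of the methyl group. The forecaster expected that the acetyl group would pull electrons from the diene and work against the reaction with the aldehyde. The forecaster expected the barriers to rise in the order methylthio, methyl, fluoro, acetyl.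

Now let us turn to the calculation. Here the level is ωB97M-V/def2-TZVP//B3LYP-D3(BJ)/def2-SVP in the gas phase, energies are told in electronic energy and a barrier is measured from the separated molecules, save where something else is named. Each member's transition state is the endo one; the exo paths are not compared here. The blind forecast that the barriers would rise in the order the methylthio member, the methyl member, the fluoro member and the acetyl member does not hold: in rising order of the barrier in electronic energy above the separated molecules at ωB97M-V/def2-TZVP//B3LYP-D3(BJ)/def2-SVP in the gas phase: the acetyl member, 19.8 kcal/mol; the methyl member, 23.2 kcal/mol, and the fluoro member, 23.5 kcal/mol, and the methylthio member, 24.1 kcal/mol, about the same. Across the four members that comes to a range of 4.3 kcal/mol between the lowest and the highest value of the barrier in electronic energy above the separated molecules at ωB97M-V/def2-TZVP//B3LYP-D3(BJ)/def2-SVP in the gas phase in the series. Put beside it a range of 4.1 kcal/mol between the lowest and the highest value of the barrier in electronic energy above the separated molecules at B3LYP-D3(BJ)/def2-SVP in the gas phase in the series.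

Which other quantity changes from member to member? Take one at a time, and begin with the reaction energy. In rising order of the reaction energy in electronic energy between the separate, relaxed molecules of the two sides at ωB97M-V/def2-TZVP//B3LYP-D3(BJ)/def2-SVP in the gas phase: the fluoro member, -31.4 kcal/mol; the acetyl member, -29.4 kcal/mol, and the methyl member, -29.2 kcal/mol, and the methylthio member, -29.0 kcal/mol, about the same.

Next, go to the saddle point and ask how far apart the atoms of one forming bond stand. Take C9 and O4. In rising order of the length of C9-O4 at the transition state: the acetyl member, 1.93 Å, and the methylthio member, 1.95 Å, about the same; the methyl member, 2.00 Å; the fluoro member, 2.06 Å.

Before you read any charge or bond order, here is one definition: charges are IAO charges and bond orders are Wiberg bond orders in the IAO basis, at B3LYP-D3(BJ)/def2-SVP. Where on the path does the saddle point sit? The transition state is central in all four members. How much of the bonding has happened by then? Take the two members with a methyl or methylthio group: the two forming bonds have made 42% of their change in bond order on average at the transition state of the methyl member, and the two forming bonds have made 44% of their change in bond order on average at the transition state of the methylthio member. Turn to the remaining pair and you read that the two forming bonds have made 41% of their change in bond order on average at the transition state of the fluoro member, and the two forming bonds have made 41% of their change in bond order on average at the transition state of the acetyl member.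

How evenly do the two forming bonds share that change? In rising order of the synchronicity at the transition state: the fluoro member, 0.86, and the methyl member, 0.90, about the same; the methylthio member, 0.97, and the acetyl member, 0.98, about the same. One member has a fact of its own to add: C9-O4 and C2-C8 are about equally far along at the transition state of the acetyl member.

Finally, the charges. Start with the carbon that carries the varied group, since that is where the members differ as drawn. In rising order of the charge on C2 at the transition state: the methylthio member, -0.26 e; the acetyl member, -0.22 e; the methyl member, -0.12 e; the fluoro member, 0.14 e. Then move across the ring to the aldehyde oxygen. There you find -0.43 e on O4 at the transition state of the methyl member and -0.41 e on O4 at the transition state of the methylthio member. The remaining pair shows -0.44 e on O4 at the transition state of the fluoro member and -0.40 e on O4 at the transition state of the acetyl member.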